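Where on its path does the saddle point of `CC(C)O[C@:5]1(C)[CH:8]=[CH:2][O:6]1>>CC(C)O/[C:5](C)=[CH:8]/[CH:2]=[O:6]` lie, and where does that stand among other steps of its kind?

Start with the bonds that have to be made and broken. O6-C5 breaks. O6-C2 rises to a double bond. C8-C5 rises to a double bond. C2-C8 drops to a single bond. That is the whole list: one bond breaks, three bonds change their order, and no bond forms between atoms that were apart in the reactant.

As drawn, from left to right, this step is a four-electron ring opening of a 2H-oxete.

Now take the reactant slowly, and draw it on your page as you go. It is a four-membered ring with one double bond in it. Going round the ring you meet C5, C8, C2 and O6, and O6 is joined back to C5. The double bond of the ring lies between C8 and C2. Outside the ring, C8 and C2 each carry one hydrogen and nothing else. All the substituents sit on C5: a methyl group and an isopropoxy group, attached through its oxygen. C5 therefore has two oxygens on it, O6 in the ring and the isopropoxy oxygen outside it, along with the methyl carbon and C8. These are four different neighbours, and the drawing marks C5 as a stereocentre. O6, the atom that parts from C5, is bonded on its other side to C2, the carbon with a hydrogen on it.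

Then read the product from the same atoms. The ring is gone, and the atoms of the old ring stand in an open chain: O6, C2, C8, C5. O6 and C2 make up an aldehyde group, with the hydrogen still on C2. C8 keeps its hydrogen and is joined to C2 by a single bond and to C5 by a double bond. C5 has three neighbours in the product, the methyl group, the isopropoxy group and C8, and it is a stereocentre no longer. The methyl and isopropoxy groups stay on C5 throughout the step. Count the double bonds as a check: the reactant has one, the product has two.

How far a bond has come means the share that it has made of its change in Wiberg bond order between the path's two ends; energies are electronic, at B3LYP-D3(BJ)/def2-SVP, in the gas phase, counted from the minimum at the reactant end of the path. This step's barrier is 8.6 kcal/mol and its reaction energy -30.5 kcal/mol. The saddle point in numbers: O6-C5 2.11 Å (bond order 0.33). At the saddle point the breaking bond has come 64% of its way; its class, 209 steps computed alike, has a median of 48%, with eight of ten from 45% to 57%: this step lies over the upper end of that span. Cut in two at their median reaction energy, -27.6 kcal/mol, these steps part so: the more downhill half has its saddle points at a median of 48%, the other half at 50%: 2 points apart, the more downhill half the less far along, but step by step the tie is weak (a correlation of +0.23 between reaction energy and progress; under +0.50): in this class the two halves do not part clearly; this step is of the more downhill half. Its class beside two others computed alike, in the order of their median reaction energies; each gives that median and the median of how far the bonds have come at the saddle points: 57 steps of the kind a 1,3-dipolar cycloaddition of an azomethine imine to an alkyne: -58.7 kcal/mol, 24%; this step's own class, 209 steps: -27.6 kcal/mol, 48%; 73 steps of the kind a 1,5-shift of an acyl group between the two oxygens of an enol ester of a 1,3-dicarbonyl compound: +0.3 kcal/mol, 50%. In this step's class the bonds have come within 9 points of the class's median in eight of ten or more of the steps: so much to allow for on a next step of the class.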